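`COC(=O)c1ccc[n:3][c:4]1[N:6]=[N+:9]=[N-:2]>>COC(=O)c1ccc[n:3]2[c:4]1[n:6][n:9][n:2]2`

`C[Si](C)(C)Cc1ccc[n:3][c:4]1[N:6]=[N+:9]=[N-:2]>>C[Si](C)(C)Cc1ccc[n:3]2[c:4]1[n:6][n:9][n:2]2`

Taken from left to right as drawn, each of the two reactions is an azide-tetrazole ring closure.

The single change between the two structures is one group: the methoxycarbonyl member carries a methoxycarbonyl group where the (trimethylsilyl)methyl member carries a (trimethylsilyl)methyl group. On the left-hand side of each reaction stands a pyridine ring with its ring nitrogen N3. The neighbouring ring carbon C4 bears an open azide chain, running N6, N9, N2, with a formal plus charge on N9 and a formal minus charge on the end atom N2. On the right-hand side of each reaction, those three chain nitrogens belong to a new five-membered ring made up of N3, C4, N6, N9 and N2, which shares N3 and C4 with the six-membered ring. The right-hand side has one new bond, N3-N2, and this bond closes the ring. C4-N6, drawn as a single bond on the left, gains double-bond character. No bond is gone, and the drawing on the right carries no formal charges. The changed group stands on the ring carbon bonded to C4, in both members and on both sides, so it is next to an atom whose bonds change.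

The reaction energies compared are electronic ones, for the gas phase; structures are not part of the comparison: reactants and products are those optimised at B3LYP-D3(BJ)/def2-SVP for both levels; for both members the reaction energy is taken between the reactant and the product, each at its lowest located minimum, right-hand side less left-hand side; lower means more negative or less positive, and a lower member is named only where the two differ by more than 1.0 kcal/mol.

Taken at B3LYP-D3(BJ)/def2-SVP, the reaction energy is 0.5 kcal/mol in the methoxycarbonyl member's case and -0.9 kcal/mol in the (trimethylsilyl)methyl member's: the (trimethylsilyl)methyl member is lower in reaction energy by 1.4 kcal/mol.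

For the reaction energy at B3LYP-D3(BJ)/def2-TZVP the calculation returns 0.4 kcal/mol for the methoxycarbonyl member and -0.8 kcal/mol for the (trimethylsilyl)methyl member: a difference of 1.2 kcal/mol, and the (trimethylsilyl)methyl member lies lower.

The (trimethylsilyl)methyl member's reaction energy less the methoxycarbonyl member's equals the energy of an exchange on paper, in which the (trimethylsilyl)methyl member's reaction runs forwards and the methoxycarbonyl member's backwards.

Putting B3LYP-D3(BJ)/def2-TZVP in place of B3LYP-D3(BJ)/def2-SVP shifts the methoxycarbonyl member's reaction energy by -0.1 kcal/mol and the (trimethylsilyl)methyl member's by +0.1 kcal/mol; the difference between the two changes by 0.2 kcal/mol, from -1.4 kcal/mol to -1.2 kcal/mol.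

For this class the count runs over 447 pairs, which draw on 391 reactions: 0.1 kcal/mol is the median size of a difference's change, 0.1 kcal/mol that of a reaction energy's shift; in eight pairs out of ten the change is 0.3 kcal/mol or less; a lower member is named at B3LYP-D3(BJ)/def2-SVP in 162 pairs; at B3LYP-D3(BJ)/def2-TZVP that member stays lower in 153, gives way in none, and the call is too close in 9; the pairs counted for the class include this pair.

Looking ahead to the next pair of this class, carry the difference at B3LYP-D3(BJ)/def2-SVP over unchanged; eight times out of ten the difference at B3LYP-D3(BJ)/def2-TZVP lies within 0.3 kcal/mol of that; in 153 of the 162 ranked pairs the lower member stays the same; for a single reaction energy the median shift, 0.1 kcal/mol, is not above the 0.1 kcal/mol by which a difference changes; whether either level is right in itself, these counts do not say.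

Held against that rule, this pair's difference changes by 0.2 kcal/mol, within the rule's 0.3 kcal/mol; the (trimethylsilyl)methyl member stays the lower member, at B3LYP-D3(BJ)/def2-SVP and at B3LYP-D3(BJ)/def2-TZVP.

How often such an estimate holds was counted on some computed cases of the class; for further cases it may hold less often.

With the geometries unchanged, a better level, ωB97M-V/def2-TZVP, gives reaction energies of -5.5 kcal/mol for the methoxycarbonyl member and -6.6 kcal/mol for the (trimethylsilyl)methyl member. In electronic energy the step for the methoxycarbonyl member is therefore downhill, not uphill.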